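`C[C:4]([CH:7]=[CH2:9])=[CH2:5].CN(C)C(=O)C[CH:6]=[O:8]`

The diene `[CH2:9]=[CH:7][C:4](=[CH2:5])C` is common to both reactions, with its methyl group on C4. Its partner is an aldehyde whose carbon C6 and oxygen O8 are the reacting atoms. C6 carries a methylene, and the one change stands on that methylene: a dimethylcarbamoyl group in `CN(C)C(=O)CC=O` and a 2-furyl ring in `O=CCc1ccco1`. The dimethylcarbamoyl member is drawn as `C[C:4]([CH:7]=[CH2:9])=[CH2:5].CN(C)C(=O)C[CH:6]=[O:8]>>CN(C)C(=O)C[C@H:6]1[CH2:5][C:4](C)=[CH:7][CH2:9][O:8]1`. C5-C6 and C9-O8 are the two new bonds, and a ring of six atoms closes in the product.

What should a change at that distance do? The forecaster reasoned that neither group would be in direct conjugation with the aldehyde carbonyl. The forecaster pictured the diene donating into that carbonyl, and it reasoned that a more electron-poor C6 would ease bond formation. The dimethylcarbamoyl group should pull electron density through the methylene, and the 2-furyl ring should pull more mildly. The polar dimethylcarbamoyl group could also offer a favourable electrostatic contact to developing charge separation. It might stabilize the free aldehyde as well, which would eat into the advantage. The forecaster expected the dimethylcarbamoyl member to have the lower barrier, and it guessed a size for the gap.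

Unless the sentence names something else, read every energy as electronic energy at ωB97M-V/def2-TZVP on geometries from B3LYP-D3(BJ)/def2-SVP in the gas phase and every barrier as measured from the separated molecules. The members are compared by their exo transition states, and the endo ones are left out. The blind forecast that the dimethylcarbamoyl member would have the lower barrier holds: the barrier in electronic energy above the separated molecules at ωB97M-V/def2-TZVP//B3LYP-D3(BJ)/def2-SVP in the gas phase for the 2-furyl member, 23.9 kcal/mol, is higher than that for the dimethylcarbamoyl member, 22.8 kcal/mol. On the size of the gap, the blind forecast of 1.5 kcal/mol for the gap by which the dimethylcarbamoyl member would lie below the other, both barriers taken in electronic energy above the separated molecules at ωB97M-V/def2-TZVP//B3LYP-D3(BJ)/def2-SVP in the gas phase, came out 0.4 kcal/mol too large, which counts as a hit.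

What does the change of group do to the barrier? In the calculation, the barrier in electronic energy above the separated molecules at ωB97M-V/def2-TZVP//B3LYP-D3(BJ)/def2-SVP in the gas phase of the 2-furyl member lies 1.1 kcal/mol above that of the dimethylcarbamoyl member.

How do the forming bonds stand at each transition state? The bond orders are of Wiberg's kind, in the IAO basis, at B3LYP-D3(BJ)/def2-SVP. The group stands on the methylene at C6. The bond to ask about is C5-C6, and then C9-O8. Within the dimethylcarbamoyl member the two are set against each other: at the transition state of the dimethylcarbamoyl member, C9-O8 is less advanced than C5-C6. The 2-furyl member answers the same question: at the transition state of the 2-furyl member, C5-C6 is further along than C9-O8.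

What do the two members show side by side? In the calculation, the two members are about the same in the C5-C6 distance, the C9-O8 distance, the mean share of their change in bond order that the two forming bonds have made and the synchronicity, all at the transition state. As for the place on the path, the transition state is central in both members.

Where does the step end? With the ring closed, the reaction energy in electronic energy between the separate, relaxed molecules of the two sides at ωB97M-V/def2-TZVP//B3LYP-D3(BJ)/def2-SVP in the gas phase for the 2-furyl member, -30.1 kcal/mol, is lower than that for the dimethylcarbamoyl member, -29.0 kcal/mol.

One pair of barriers remains, taken on the level of the geometries. The barrier in electronic energy above the separated molecules at B3LYP-D3(BJ)/def2-SVP in the gas phase for the dimethylcarbamoyl member, 16.4 kcal/mol, is lower than that for the 2-furyl member, 18.5 kcal/mol.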